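In `C/[N:5]=[C:6](\C)[O:2][C:1](=O)C(F)F`, N5 carries a methyl group and is double-bonded to C6, which carries a second methyl group and O2. O2 links C6 to the carbonyl carbon C1, and C1 carries a difluoromethyl group. The step as drawn is `C/[N:5]=[C:6](\C)[O:2][C:1](=O)C(F)F>>C[N:5]([C:6](C)=[O:2])[C:1](=O)C(F)F`. The step drawn here, read from left to right, is a Mumm rearrangement. N5-C1 forms and O2-C1 breaks, while C6-O2 rises to a double bond and C6-N5 drops to a single bond. Both carbonyl carbons, C1 and C6, then sit on N5.

From these structures the forecaster reasoned that C1 would have to bridge O2 and N5, two atoms on the same carbon. It reasoned that this tight arrangement would add a penalty to the cost of pyramidalizing C1. The difluoromethyl group should make C1 strongly electrophilic and should ease the attack by N5. The methyl group on N5 should keep that nitrogen a reasonably good nucleophile. These effects were expected to hold the barrier down, but they were not expected to remove the penalty. The forecaster expected a gain from the new carbonyl at C6 and from amide-type sharing on nitrogen. It expected the tertiary nitrogen to temper that gain, and it expected a downhill step.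

The height of the saddle point now needs an energy scale. The level is ωB97M-V/def2-TZVP//B3LYP-D3(BJ)/def2-SVP in the gas phase and the energies are given in electronic energy, unless something else is named; a barrier is counted from the reactant at its lowest located minimum. The calculation finds a barrier of 13.8 kcal/mol in electronic energy above the reactant at its lowest located minimum at ωB97M-V/def2-TZVP//B3LYP-D3(BJ)/def2-SVP in the gas phase. The blind forecast of 33.0 kcal/mol for the barrier in electronic energy above the reactant at its lowest located minimum at ωB97M-V/def2-TZVP//B3LYP-D3(BJ)/def2-SVP in the gas phase lies 19.2 kcal/mol over the calculated value.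

Another starting point lies on the path itself, and from it the step shows a barrier of 12.2 kcal/mol in electronic energy above the minimum at the reactant end of the path at ωB97M-V/def2-TZVP//B3LYP-D3(BJ)/def2-SVP in the gas phase.

The next question is what other levels make of the same structures. Keeping the structures of the saddle point and of the minima on both sides as B3LYP-D3(BJ)/def2-SVP gave them, the barrier in electronic energy above the reactant at its lowest located minimum in the gas phase is 11.9 kcal/mol at B3LYP-D3(BJ)/def2-SVP, 15.5 kcal/mol at M06-2X/def2-TZVP, 11.8 kcal/mol at PBE0-D3(BJ)/def2-TZVP, 14.2 kcal/mol at ωB97X-D/def2-TZVP and 13.8 kcal/mol at ωB97M-V/def2-TZVP. Each can be set against the level that supplied the geometries. Going from B3LYP-D3(BJ)/def2-SVP to M06-2X/def2-TZVP//B3LYP-D3(BJ)/def2-SVP, in electronic energy in the gas phase, raises the barrier, counted from the reactant at its lowest located minimum, by 3.6 kcal/mol. Likewise, going from B3LYP-D3(BJ)/def2-SVP to ωB97X-D/def2-TZVP//B3LYP-D3(BJ)/def2-SVP, in electronic energy in the gas phase, raises the barrier, counted from the reactant at its lowest located minimum, by 2.3 kcal/mol. For the remaining hybrid functional, going from B3LYP-D3(BJ)/def2-SVP to PBE0-D3(BJ)/def2-TZVP//B3LYP-D3(BJ)/def2-SVP, in electronic energy in the gas phase, moves the barrier, counted from the reactant at its lowest located minimum, by 0.1 kcal/mol, which counts as about the same.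

Solvent comes last, with two continuum models for each of two media. Going from the gas phase to a conductor-like polarizable continuum model of toluene at B3LYP-D3(BJ)/def2-SVP, in electronic energy, lowers the barrier, counted from the reactant at its lowest located minimum, by 1.1 kcal/mol, and going from the gas phase to the SMD (solvation model based on density) continuum model of toluene at B3LYP-D3(BJ)/def2-SVP, in electronic energy, lowers the barrier, counted from the reactant at its lowest located minimum, by 2.3 kcal/mol. In the other medium, going from the gas phase to a conductor-like polarizable continuum model of acetonitrile at B3LYP-D3(BJ)/def2-SVP, in electronic energy, lowers the barrier, counted from the reactant at its lowest located minimum, by 2.1 kcal/mol, and going from the gas phase to the SMD (solvation model based on density) continuum model of acetonitrile at B3LYP-D3(BJ)/def2-SVP, in electronic energy, lowers the barrier, counted from the reactant at its lowest located minimum, by 2.7 kcal/mol.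

The path ends at a reaction energy of -18.9 kcal/mol in electronic energy between the minima at the two ends of the path at ωB97M-V/def2-TZVP//B3LYP-D3(BJ)/def2-SVP in the gas phase. The geometry's own level gives a reaction energy of -20.8 kcal/mol in electronic energy between the minima at the two ends of the path at B3LYP-D3(BJ)/def2-SVP in the gas phase. The step also has a reaction energy of -17.2 kcal/mol in electronic energy between the separate, relaxed molecules of the two sides at ωB97M-V/def2-TZVP//B3LYP-D3(BJ)/def2-SVP in the gas phase. As for the overall energy, the blind forecast of -12.0 kcal/mol for the reaction energy in electronic energy between the separate, relaxed molecules of the two sides at ωB97M-V/def2-TZVP//B3LYP-D3(BJ)/def2-SVP in the gas phase lies 5.2 kcal/mol over the calculated value.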